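The question: what lies between this step's barrier in two kinds of calculation on one set of geometries, and what allowance does that give a next step of its class? The step is drawn as `C[C:6]1(C)[C:5](=O)[NH:8]1.C=[C:9]=[O:1]>>C=[C:9]([OH:1])[C:6](C)(C)[N:8]=[C:5]=O`. Two methyl groups sit on C6, a carbonyl oxygen sits on C5, H8 sits on N8, and C9 carries a methylene end and O1 by double bonds. A carbon-carbon bond forms, a hydrogen-oxygen bond forms, a carbon-carbon bond breaks, a hydrogen-nitrogen bond breaks, a carbon-nitrogen single bond becomes a double bond and a carbon-oxygen double bond becomes a single bond: this step and the other members of its class, steps that start from two molecules, taken from a public data set and computed anew, share this pattern of bonds. The sorting looks at the changing bonds and at which of them share an atom, at nothing beyond in the molecules; the members hold up to 10 non-hydrogen atoms.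

One molecule, `C[C:6]1(C)[NH:8][C:5]1=O`, is an aziridinone, a three-membered ring of C6, C5 and N8; the other, `C=[C:9]=[O:1]`, is ketene. Between the molecules, C6-C9 forms, joining the ring carbon that bears the methyl groups to the central carbon of ketene. O1-H8 forms and N8-H8 breaks. Inside the ring, C6-C5 breaks, which opens it between its two carbons. N8-C5 rises to a double bond and C9-O1 drops to a single bond. At the saddle point the reacting atoms form a ring of six atoms. The product, `C=[C:9]([OH:1])[C:6](C)(C)[N:8]=[C:5]=O`, is an open chain: N8 and C5 now make an isocyanate group on C6, and C9 bears a hydroxyl group as an enol carbon, with C6 as its new neighbour.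

Barriers from the separated molecules, in electronic energy, in the gas phase, on geometries optimised at B3LYP-D3(BJ)/def2-SVP. This step's barrier is 32.7 kcal/mol at B3LYP/def2-SVP and 27.0 kcal/mol at B3LYP-D3(BJ)/def2-SVP: it moves by -5.7 kcal/mol. The 98 steps of its class computed alike show -7.1 kcal/mol in the median for that change, eight of ten between -8.4 kcal/mol and -5.4 kcal/mol: this step lies inside that span. The barrier at B3LYP-D3(BJ)/def2-SVP of a next step computed alike is estimated by its barrier at B3LYP/def2-SVP with the class's median added, give or take 1.7 kcal/mol: eight of ten or more of the counted steps lay inside. With nothing added this step's barriers at B3LYP/def2-SVP and at B3LYP-D3(BJ)/def2-SVP lie 5.7 kcal/mol apart; with the median added the sum reads 25.6 kcal/mol and misses by 1.4 kcal/mol: within the allowance. This step is itself among the 98 steps counted.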